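`N#CC1=CC(=O)[CH:5]=[CH:1]C1=O.C[C:6](=[O:7])[O:10][OH:9]`

Reading the drawing first. C1 and C5 are the two carbons of a double bond in a six-membered ring, and each of them sits next to a ring carbonyl group. The cyano group stands on the other ring double bond, on neither C1 nor C5. On the peracid, O9 carries H9 and is joined to O10, and O10 sits on C6, which also bears the methyl group and the double-bonded O7.

The step as drawn: `N#CC1=CC(=O)[CH:5]=[CH:1]C1=O.C[C:6](=[O:7])[O:10][OH:9]>>N#CC1=CC(=O)[C@H:5]2[C@@H:1](C1=O)[O:9]2.C[C:6]([OH:7])=[O:10]`. As drawn, from left to right, this step is an epoxidation of an alkene by a peracid (the Prilezhaev reaction). So C5-O9, C1-O9 and H9-O7 form, O9-O10 and O9-H9 break, C5-C1 drops to a single bond, and O10-C6 rises to a double bond while C6-O7 drops to a single bond.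

From the structures alone, one would expect this double bond to react sluggishly. The forecaster reasoned that the delivered oxygen is electrophilic and that the two carbonyl groups and the cyano group pull density out of the double bond. The alkene should have to donate into the breaking O9-O10 bond, so the barrier should sit above that of a simple alkyl-substituted alkene. On the energy of the whole step, the forecaster reasoned that a weak oxygen-oxygen bond is traded for two strong carbon-oxygen bonds. The stabilized carboxylic acid should help as well. The step was expected to run downhill, trimmed by the ring losing some conjugation and by an electron-poor epoxide.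

For the numbers from here on, energies are given in electronic energy at ωB97M-V/def2-TZVP//B3LYP-D3(BJ)/def2-SVP in the gas phase, unless something else is named, and a barrier is counted from the separated molecules. The calculation gives a barrier in electronic energy above the separated molecules at ωB97M-V/def2-TZVP//B3LYP-D3(BJ)/def2-SVP in the gas phase that comes to 30.0 kcal/mol. The blind forecast of 26.0 kcal/mol for the barrier in electronic energy above the separated molecules at ωB97M-V/def2-TZVP//B3LYP-D3(BJ)/def2-SVP in the gas phase lies 4.0 kcal/mol under the calculated value.

The first correction brings in zero-point energy, which leaves a barrier in electronic energy with zero-point energy above the separated molecules at ωB97M-V/def2-TZVP//B3LYP-D3(BJ)/def2-SVP in the gas phase that comes to 28.4 kcal/mol. Enthalpy is next, with a barrier in enthalpy above the separated molecules at ωB97M-V/def2-TZVP//B3LYP-D3(BJ)/def2-SVP in the gas phase that comes to 28.5 kcal/mol. Moving on to free energy, the saddle point shows a barrier in free energy (harmonic, 1 atm) above the separated molecules at ωB97M-V/def2-TZVP//B3LYP-D3(BJ)/def2-SVP in the gas phase that comes to 39.4 kcal/mol.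

The treatment after Grimme puts each vibration's entropy between that of a harmonic oscillator and that of a free rotor, closer to the rotor the softer the vibration, and leaves zero-point energy and enthalpy harmonic. Under that treatment the same saddle point shows a barrier in free energy (low modes after Grimme, 1 atm) above the separated molecules at ωB97M-V/def2-TZVP//B3LYP-D3(BJ)/def2-SVP in the gas phase that comes to 41.1 kcal/mol.

The standard state is the last thing to vary, and the harmonic treatment there gives a barrier in free energy (harmonic, 1 M) above the separated molecules at ωB97M-V/def2-TZVP//B3LYP-D3(BJ)/def2-SVP in the gas phase that comes to 37.5 kcal/mol. With low modes after Grimme, the same switch brings a barrier in free energy (low modes after Grimme, 1 M) above the separated molecules at ωB97M-V/def2-TZVP//B3LYP-D3(BJ)/def2-SVP in the gas phase that comes to 39.2 kcal/mol.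

Now, where the step leads. The geometry method gives a -42.7 kcal/mol reaction energy in electronic energy between the minima at the two ends of the path at B3LYP-D3(BJ)/def2-SVP in the gas phase. The path ends with a -43.9 kcal/mol reaction energy in electronic energy between the minima at the two ends of the path at ωB97M-V/def2-TZVP//B3LYP-D3(BJ)/def2-SVP in the gas phase. The separated molecules show a -43.4 kcal/mol reaction energy in electronic energy between the separate, relaxed molecules of the two sides at ωB97M-V/def2-TZVP//B3LYP-D3(BJ)/def2-SVP in the gas phase. The blind forecast of -46.0 kcal/mol for the reaction energy in electronic energy between the separate, relaxed molecules of the two sides at ωB97M-V/def2-TZVP//B3LYP-D3(BJ)/def2-SVP in the gas phase lies 2.6 kcal/mol under the calculated value.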